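`CC(C)(C)[N+:2](=[CH2:6])[CH-:10][CH:8]=[C:7](C)[CH3:5]>>CC(C)(C)[N:2]([CH3:6])/[CH:10]=[CH:8]\[C:7](C)=[CH2:5]`

`C[C:7](=[CH:8][CH-:10][N+:2](c1ccc([N+](=O)[O-])cc1)=[CH2:6])[CH3:5]>>C[C:7](/[CH:8]=[CH:10]\[N:2](c1ccc([N+](=O)[O-])cc1)[CH3:6])=[CH2:5]`

Taken from left to right as drawn, each of the two reactions is a [1,6] shift of hydrogen from a methyl group, cis to the dipole on the far carbon of the vinyl group, to the methylene end of a vinyl azomethine ylide, giving an N-methyl-1-aminodiene.

Between the two structures one group changes: the substituent on N2, a tert-butyl group in the tert-butyl member and a 4-nitrophenyl group in the 4-nitrophenyl member. On the left-hand side of each reaction stands the ylide. N2 carries a formal plus charge and is double-bonded to the methylene carbon C6; it is also bonded to C10, which carries a formal minus charge. C10 is joined to C8, C8 is double-bonded to C7, and C7 bears the methyl carbon C5 with its hydrogen H5. On the right-hand side stands the neutral aminodiene, in which C6 has become a methyl group on N2 and C5 a methylene end. In both reactions H5-C6 is the new bond, and H5-C5 is lost. N2-C6 drops to a single bond, and so does C7-C8. C5-C7 rises to a double bond, and so does C8-C10. The changed group stands on N2 on both sides, and N2 is itself an atom whose bonds change. The tert-butyl group is attached through its central carbon, the 4-nitrophenyl group through a ring carbon, with the nitro group on the ring carbon opposite. C6 is bonded directly to N2, while C5 lies at the end of the chain N2, C10, C8, C7, C5.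

What is compared throughout is the electronic reaction energy in the gas phase; for both members the reaction energy is taken between the reactant and the product, each at its lowest located minimum, right-hand side less left-hand side; the structures of reactants and products were optimised once, at B3LYP-D3(BJ)/def2-SVP, and both levels use them; lower means further towards the negative; at 1.0 kcal/mol or less apart, two reaction energies are too close to call.

The tert-butyl member's reaction energy at B3LYP-D3(BJ)/def2-SVP amounts to -19.1 kcal/mol, the 4-nitrophenyl member's to -28.4 kcal/mol, so that the 4-nitrophenyl member lies 9.3 kcal/mol lower.

At ωB97M-V/def2-TZVP the tert-butyl member shows a reaction energy of -24.3 kcal/mol, the 4-nitrophenyl member one of -33.2 kcal/mol: the 4-nitrophenyl member is lower in reaction energy by 8.9 kcal/mol.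

The difference, the 4-nitrophenyl member's reaction energy less the tert-butyl member's, is itself a reaction energy: that of a formal exchange, the 4-nitrophenyl member's reaction run forwards and the tert-butyl member's run backwards.

From B3LYP-D3(BJ)/def2-SVP to ωB97M-V/def2-TZVP, -5.2 kcal/mol is the shift of the tert-butyl member's reaction energy and -4.8 kcal/mol that of the 4-nitrophenyl member's; that takes the difference from -9.3 kcal/mol to -8.9 kcal/mol: a change of 0.4 kcal/mol.

The count for this class covers 58 pairs built from 63 reactions: a reaction energy shifts by 4.7 kcal/mol in the median, a difference by 0.6 kcal/mol (sizes only); eight in ten differences change by 1.1 kcal/mol at most; 51 pairs can be ranked at B3LYP-D3(BJ)/def2-SVP, and at ωB97M-V/def2-TZVP the ranking is unchanged in 48, reversed in none and lost, as too close, in 3; this pair was itself counted for the class.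

For one more pair from the class, no correction is applied: the difference at B3LYP-D3(BJ)/def2-SVP is taken over at ωB97M-V/def2-TZVP, and eight times out of ten that misses by 1.1 kcal/mol or less; in 48 of the 51 ranked pairs the lower member stays the same; single reaction energies are shifted at least twice as much, 4.7 kcal/mol against 0.6 kcal/mol in the median; the counts compare one setting with the other and give no verdict on either level.

Carried over unchanged, this pair's difference would be off by 0.4 kcal/mol, within the 1.1 kcal/mol allowed; the 4-nitrophenyl member stays the lower member, at B3LYP-D3(BJ)/def2-SVP and at ωB97M-V/def2-TZVP.

How often such an estimate holds was counted on some computed cases of the class; for further cases it may hold less often.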